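In `[H]/[N:8]=[C:5](O)\[C:9](C)=[CH:7]\C>>C[C@H:7]1[NH:8][C:5](O)=[C:9]1C`, the reacting atoms run as a chain N8, C5, C9, C7: N8 bears one hydrogen, C5 a hydroxyl group, C9 a methyl group, and C7 one hydrogen and a methyl group. Steps of two public data sets, computed anew, with the same pattern of forming, breaking and order-changing bonds between the same elements make up its class. The reactant is one open-chain molecule, and both of its double bonds are drawn with a defined geometry. These two double bonds, C5-N8 and C9-C7, are linked by the single bond C5-C9, and the four atoms make up a conjugated chain with nitrogen at one end and carbon at the other. N8 and C7, the two ends of that chain, share no bond in the reactant. No second molecule takes part, and reactant and product contain the same atoms: the step is an isomerisation. Of the four bonds that change, one forms, three change their order, and none breaks. C7-N8 forms, joining the two ends of the chain. C5-N8 drops to a single bond, C9-C7 drops to a single bond, and C5-C9 rises to a double bond. The hydrogen on N8, the hydroxyl group on C5 and both methyl groups stay on the atoms that carry them. At the saddle point the reacting atoms form a ring of four atoms. The product `C[C@H:7]1[NH:8][C:5](O)=[C:9]1C` contains a new four-membered ring, and the one double bond of that ring is C5-C9. N8 is now an amine nitrogen, and C7 now bears four different groups, which makes it a stereocentre, drawn as one configuration. Barriers from the minimum at the reactant end of the path, in electronic energy, in the gas phase, on geometries optimised at B3LYP-D3(BJ)/def2-SVP. From B3LYP/def2-SVP to B3LYP-D3(BJ)/def2-SVP this step's barrier goes from 52.3 kcal/mol to 52.5 kcal/mol: by +0.2 kcal/mol. In its class, 261 steps computed alike, the same change comes to -0.1 kcal/mol in the median and to between -0.7 kcal/mol and +0.4 kcal/mol in eight of ten: this step lies inside that span. Between B3LYP/def2-SVP and B3LYP-D3(BJ)/def2-SVP the class's median move is small, -0.1 kcal/mol: on a next step of this class computed alike it is the allowance that counts: 0.6 kcal/mol around the barrier at B3LYP/def2-SVP with the median added, as in eight of ten or more of these steps. On this step itself 52.3 kcal/mol with the median added gives 52.2 kcal/mol, 0.3 kcal/mol from the 52.5 kcal/mol at B3LYP-D3(BJ)/def2-SVP: within that allowance; with nothing added the two barriers lie 0.2 kcal/mol apart; this step is itself among the 261 steps counted.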